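`CC(C)(C)[N+:9](=[CH2:6])[O-:8].N#C[C:4](C#N)=[CH2:1]`

The ring to keep in mind is the five-atom one at the saddle point, C1, C4, C6, N9, O8 in that order around, and it comes from this reaction as drawn: `CC(C)(C)[N+:9](=[CH2:6])[O-:8].N#C[C:4](C#N)=[CH2:1]>>CC(C)(C)[N:9]1[CH2:6][C:4](C#N)(C#N)[CH2:1][O:8]1`.

Take the left partner. N9 carries the tert-butyl group, a double bond to C6 and a single bond to O8. N9 bears the formal plus charge and O8 the formal minus. C6 is a methylene carbon. That makes a chain of three atoms, C6, N9, O8, and its two outer atoms are the ones that end up with new bonds.

Now the right partner. C1 is a methylene carbon, joined by a double bond to C4, and C4 carries both cyano groups.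

Next, read the product. N9 keeps its tert-butyl group and stays bonded to O8. C6 is now bonded to C4, and O8 is bonded to C1. Walk the ring from N9: C6, C4, C1, O8, and back to N9. That is a ring of five atoms, with both cyano groups on C4, between the two methylene carbons. The formal charges on N9 and O8 are gone, and the product as drawn is neutral at every atom.

So two bonds form, C6-C4 and O8-C1, and both double bonds of the partners end up as single bonds. Neither cyano group takes part in the bond changes as drawn.

How high is the barrier for closing this ring?

No structure was relaxed in a solvent: each number there rests on single points at the gas-phase geometries and is set against the gas phase; energies are electronic, at B3LYP-D3(BJ)/def2-SVP, the barrier counted from the complex of the two partners; 0.5 kcal/mol or less counts as about the same.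

The calculation finds a barrier of 8.0 kcal/mol in the gas phase for this step.

Each cyano group stays on C4 from partner to product.

In the conductor-like model acetonitrile lowers the barrier by 3.2 kcal/mol and toluene lowers it by 1.7 kcal/mol.

In SMD acetonitrile lowers the barrier by 4.1 kcal/mol and toluene lowers it by 2.0 kcal/mol.

Between the conductor-like model and SMD the barrier differs most for acetonitrile: by 0.9 kcal/mol, SMD's being the lower.

The charges are IAO charges.

The labelled atoms are the two methylene carbons C1 and C6, the cyano-bearing carbon C4, the oxygen O8 and the nitrogen N9: C6-C4 and O8-C1 form, C6-N9 drops to a single bond, C4-C1 drops to a single bond, and N9-O8 is drawn single on both sides.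

At the transition state the labelled atoms bear 0.32 e less charge, signs aside, than at the reactant end of the path.

Of every 100 steps computed alike whose labelled atoms bear over 0.10 e less charge, signs aside, at the transition state, acetonitrile in the conductor-like model lowers the barrier in 31, leaves it about the same in 35 and raises it in 34: this step is one of the 31 with the lower barrier; in SMD acetonitrile lowers this step's barrier.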